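The question is how high the barrier of this step stands in each kind of energy, and where the step leads. The ring `COC(=O)[c:8]1[n:7][n:6][cH:3][n:1][n:5]1` carries the ester group on C8 and a hydrogen on C3, while the alkyne `Cl[C:9]#[CH:4]` carries chlorine on C9 and a hydrogen on C4. The step as drawn is `COC(=O)[c:8]1[n:7][n:6][cH:3][n:1][n:5]1.Cl[C:9]#[CH:4]>>COC(=O)[C@:8]12[N:7]=[N:6][C@H:3]([N:1]=[N:5]1)[C:9](Cl)=[CH:4]2`. As drawn, from left to right, this step is a Diels-Alder reaction of an azine with an alkyne. Two bonds form, C8-C4 and C3-C9. C4-C9 drops to a double bond. N5-N1 and N7-N6 rise to double bonds. C8-N5, C8-N7, N1-C3 and N6-C3 drop to single bonds.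

The forecaster reasoned that the ester group on C8 would draw electron density out of the ring and lower the barrier. The chlorine on C9 was thought to leave the alkyne only weakly activated. The forecaster argued that the ring would give up little stabilization. The forecaster expected an alkyne pi bond to give way to two strong sigma bonds. It reasoned that the bicyclic frame and the lost conjugation of the ester would hold the energy release back. The step should still run downhill.

Unless something else is named, barriers are counted from the separated molecules and given in electronic energy, in the gas phase, at ωB97M-V/def2-TZVP//B3LYP-D3(BJ)/def2-SVP. In the calculation, the saddle point has a barrier of 16.7 kcal/mol above the separated molecules, in electronic energy at ωB97M-V/def2-TZVP//B3LYP-D3(BJ)/def2-SVP in the gas phase. The blind forecast of 19.0 kcal/mol for the barrier in electronic energy above the separated molecules at ωB97M-V/def2-TZVP//B3LYP-D3(BJ)/def2-SVP in the gas phase was 2.3 kcal/mol too high.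

The first step on the ladder of energies is the vibrational zero point, which brings a barrier of 17.4 kcal/mol above the separated molecules, in electronic energy with zero-point energy at ωB97M-V/def2-TZVP//B3LYP-D3(BJ)/def2-SVP in the gas phase. Thermal terms then give a barrier of 16.6 kcal/mol above the separated molecules, in enthalpy at ωB97M-V/def2-TZVP//B3LYP-D3(BJ)/def2-SVP in the gas phase.

The free energy of activation is the difference in free energy between the saddle point and the reactants in their standard state, the quantity that enters the rate constant.

The harmonic treatment comes first, with a barrier of 29.3 kcal/mol above the separated molecules, in free energy (harmonic, 1 atm) at ωB97M-V/def2-TZVP//B3LYP-D3(BJ)/def2-SVP in the gas phase. The low modes are the next choice, and they give a barrier of 29.4 kcal/mol above the separated molecules, in free energy (low modes after Grimme, 1 atm) at ωB97M-V/def2-TZVP//B3LYP-D3(BJ)/def2-SVP in the gas phase. The standard state is the remaining choice, and the harmonic value becomes a barrier of 27.5 kcal/mol above the separated molecules, in free energy (harmonic, 1 M) at ωB97M-V/def2-TZVP//B3LYP-D3(BJ)/def2-SVP in the gas phase. Its counterpart for the low modes is a barrier of 27.6 kcal/mol above the separated molecules, in free energy (low modes after Grimme, 1 M) at ωB97M-V/def2-TZVP//B3LYP-D3(BJ)/def2-SVP in the gas phase.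

The path ends on a reaction energy of -44.0 kcal/mol between the minima at the two ends of the path, in electronic energy at ωB97M-V/def2-TZVP//B3LYP-D3(BJ)/def2-SVP in the gas phase. The geometry method has a reaction energy of -42.1 kcal/mol between the minima at the two ends of the path, in electronic energy at B3LYP-D3(BJ)/def2-SVP in the gas phase. The two sides as separate species show a reaction energy of -49.1 kcal/mol between the separate, relaxed molecules of the two sides, in electronic energy at ωB97M-V/def2-TZVP//B3LYP-D3(BJ)/def2-SVP in the gas phase. The blind forecast of -32.0 kcal/mol for the reaction energy in electronic energy between the separate, relaxed molecules of the two sides at ωB97M-V/def2-TZVP//B3LYP-D3(BJ)/def2-SVP in the gas phase was 17.1 kcal/mol too high.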